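On the pyridine ring of this step, `CC(=O)c1ccc(-c2cc[n:2][c:1]([N:8]=[N+:7]=[N-:3])c2)cc1>>CC(=O)c1ccc(-c2cc[n:2]3[c:1](c2)[n:8][n:7][n:3]3)cc1`, C1 carries the azide group and its neighbour N2 is the ring nitrogen, bonded to C1 and to one ring carbon and carrying nothing else. The azide is a chain of three nitrogens: N8 is bonded to C1, N7 is the middle atom with the formal plus charge, and N3 is the terminal atom with the formal minus charge. The only other substituent is the acetylphenyl group, on the ring carbon opposite N2, with the ketone para to the bond that joins benzene ring and pyridine ring. Nothing changes at that group in the drawing, so my attention goes to the corner of the ring that holds the azide.

Now both sides of the arrow. Reactant and product have the same atoms, so this is one molecule turning into an isomer of itself. Walk from N2 through C1, N8 and N7 to N3: the two ends of that path are the atoms that end up bonded, so a ring closes. The product as drawn has a five-membered ring fused to the six-membered pyridine ring, the two sharing one bond. Four atoms of the new ring are nitrogen and one is carbon. The formal plus and minus of the azide are gone from the drawing of the product. One bond forms and none breaks. What I want to know next is how high the saddle point between these two structures stands.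

No structure was relaxed in a solvent: each number there rests on single points at the gas-phase geometries and is set against the gas phase; energies are electronic, at B3LYP-D3(BJ)/def2-SVP, the barrier counted from the minimum at the reactant end of the path; 0.5 kcal/mol or less counts as about the same. For this ring closure the calculation finds a barrier of 20.7 kcal/mol in the gas phase. The saddle point lies between the open azide chain and the closed ring. In the conductor-like model acetonitrile lowers the barrier by 1.4 kcal/mol and toluene lowers it by 0.7 kcal/mol. The acetylphenyl group stays on the same ring carbon on both sides of the arrow. In SMD acetonitrile lowers the barrier by 2.3 kcal/mol and toluene lowers it by 1.4 kcal/mol. Between the conductor-like model and SMD the barrier differs most for acetonitrile: by 0.9 kcal/mol, SMD's being the lower. Charges are IAO charges. The labelled atoms are C1, the ring carbon that carries the azide, N2, the ring nitrogen beside it, and N8, N7 and N3, the azide chain from the atom on C1 out to its terminal atom; at them N2-N3 forms and C1-N8 gains double-bond character. Signs aside, the labelled atoms bear 0.38 e less charge at the transition state than at the reactant end of the path. Take 100 steps computed alike whose labelled atoms bear over 0.10 e less charge, signs aside, at the transition state: acetonitrile in the conductor-like model lowers the barrier in 31 of them, leaves it about the same in 35 and raises it in 34; this step is among the 31 with the lower barrier; in SMD acetonitrile lowers this step's barrier.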